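Which bonds does this step make, which does it remove, and what sits at the reacting atoms? The groups on those atoms can be read off the reaction as drawn: `C[N-:3][N+:8]#[C:5]C(F)(F)F.C/[CH:9]=[CH:7]/C=O>>C[N:3]1[N:8]=[C:5](C(F)(F)F)[C@@H:9](C)[C@@H:7]1C=O`. As drawn, from left to right, this step is a 1,3-dipolar cycloaddition of a nitrile imine to an alkene.

The left side holds two molecules. The nitrile imine `C[N-:3][N+:8]#[C:5]C(F)(F)F` carries a methyl group on N3, which bears the formal negative charge, and a trifluoromethyl group on C5. Between them lies N8, which bears the formal positive charge and is triply bonded to C5. The alkene `C/[CH:9]=[CH:7]/C=O` is an aldehyde with a trans double bond between C9 and C7: C9 bears a methyl group and one hydrogen, and C7 bears the formyl group and one hydrogen. The right side holds one molecule, `C[C@@H:9]1[C:5](C(F)(F)F)=[N:8][N:3](C)[C@H:7]1C=O`, a five-membered ring of N3, N8, C5, C9 and C7 with no formal charges. C5-C9 forms, joining the carbon with the trifluoromethyl group to the carbon with the methyl group. N3-C7 forms, joining the methylated nitrogen to the carbon with the formyl group. C9-C7 drops to a single bond, and N8 and C5 are joined by a double bond in the product. C9 and C7 are stereocentres in the ring.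

Each reaction energy is taken between the separate, relaxed molecules of the two sides; one set of geometries, optimised at B3LYP-D3(BJ)/def2-SVP, serves both levels; the comparison is of electronic energies in the gas phase. The reaction energy of this step is -64.3 kcal/mol at B3LYP-D3(BJ)/def2-SVP, -69.3 kcal/mol at ωB97M-V/def2-TZVP, a shift of -5.0 kcal/mol. Among the 323 steps counted for this class, shifts run from -6.4 kcal/mol to -2.9 kcal/mol in eight cases of ten, with a median of -5.1 kcal/mol; this step is among those counted and lies inside that span. On a further step of the class, the class's rule gives that step's reaction energy at ωB97M-V/def2-TZVP as the one at B3LYP-D3(BJ)/def2-SVP less 5.1 kcal/mol, with a margin of 2.2 kcal/mol, as far as that span reaches from the median; what the margin covers is the shift's spread among the counted steps, not the error of either level. For this step the rule yields -64.3 kcal/mol less 5.1 kcal/mol, that is -69.4 kcal/mol; the value computed at ωB97M-V/def2-TZVP is -69.3 kcal/mol; the difference, 0.1 kcal/mol, is inside the margin.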